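`C1CC1/[CH:2]=[CH:9]/[CH:4]=[CH2:5].O=C/[CH:7]=[CH:8]/Cl`

Before any number is trusted, it has to be clear which atoms take part. At the saddle point the reacting atoms form a ring of six: C2, C9, C4 and C5 from the diene `C=C/C=C/C1CC1`, C7 and C8 from its partner `O=C/C=C/Cl`. The labelled reaction is `C1CC1/[CH:2]=[CH:9]/[CH:4]=[CH2:5].O=C/[CH:7]=[CH:8]/Cl>>O=C[C@@H:7]1[CH2:5][CH:4]=[CH:9][C@H:2](C2CC2)[C@H:8]1Cl`. In the diene, C2 carries the cyclopropyl group and C5 is the methylene end. In the partner, C7 carries the aldehyde group and C8 carries the chlorine.

What has to happen can be read from the drawn structures. Two bonds form: C5-C7 forms and C2-C8 forms. C5-C4 drops to a single bond, C9-C2 drops to a single bond, and C7-C8 drops to a single bond. C4-C9 rises to a double bond. The product `O=C[C@@H]1CC=C[C@H](C2CC2)[C@H]1Cl` is a cyclohexene with the aldehyde group, the chlorine and the cyclopropyl group on three neighbouring carbons. The transition state is endo, with the diene s-cis.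

A sceptic then asks what a barrier for this step means. Where were the structures found? All of them were optimised at B3LYP-D3(BJ)/def2-SVP in the gas phase; every other level is a single point on those structures. A convention is needed as well: energies are given in electronic energy at B3LYP-D3(BJ)/def2-SVP in the gas phase, unless something else is named, and a barrier is counted from the separated molecules.

How high is the saddle point, and how does the number depend on the level that is named with it? For the geometry's own level the computed result is a 10.7 kcal/mol barrier in electronic energy above the separated molecules at B3LYP-D3(BJ)/def2-SVP in the gas phase. With the other basis set the calculation finds a 10.8 kcal/mol barrier in electronic energy above the separated molecules at B3LYP-D3(BJ)/6-31G(d)//B3LYP-D3(BJ)/def2-SVP in the gas phase. What comes out elsewhere? The next single point yields a 12.5 kcal/mol barrier in electronic energy above the separated molecules at M06-2X/6-31G(d)//B3LYP-D3(BJ)/def2-SVP in the gas phase. Then there is a 9.0 kcal/mol barrier in electronic energy above the separated molecules at PBE0-D3(BJ)/def2-SVP//B3LYP-D3(BJ)/def2-SVP in the gas phase. The last level in the series has a 17.3 kcal/mol barrier in electronic energy above the separated molecules at ωB97X-D/6-311+G(d,p)//B3LYP-D3(BJ)/def2-SVP in the gas phase.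

What lies on the product side? The optimised structures show a reaction energy of -42.0 kcal/mol in electronic energy between the separate, relaxed molecules of the two sides at B3LYP-D3(BJ)/def2-SVP in the gas phase. The same question put to the second level brings a reaction energy of -41.2 kcal/mol in electronic energy between the separate, relaxed molecules of the two sides at B3LYP-D3(BJ)/6-31G(d)//B3LYP-D3(BJ)/def2-SVP in the gas phase. The third answer is a reaction energy of -48.5 kcal/mol in electronic energy between the separate, relaxed molecules of the two sides at M06-2X/6-31G(d)//B3LYP-D3(BJ)/def2-SVP in the gas phase. The fourth is a reaction energy of -51.8 kcal/mol in electronic energy between the separate, relaxed molecules of the two sides at PBE0-D3(BJ)/def2-SVP//B3LYP-D3(BJ)/def2-SVP in the gas phase. The fifth is a reaction energy of -44.8 kcal/mol in electronic energy between the separate, relaxed molecules of the two sides at ωB97X-D/6-311+G(d,p)//B3LYP-D3(BJ)/def2-SVP in the gas phase.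

What remains to be known is the shift of each barrier against the geometry's own level, in the same order. In electronic energy in the gas phase, the change from B3LYP-D3(BJ)/def2-SVP to B3LYP-D3(BJ)/6-31G(d)//B3LYP-D3(BJ)/def2-SVP moves the barrier, counted from the separated molecules, by 0.1 kcal/mol, which counts as about the same. In electronic energy in the gas phase, the change from B3LYP-D3(BJ)/def2-SVP to M06-2X/6-31G(d)//B3LYP-D3(BJ)/def2-SVP raises the barrier, counted from the separated molecules, by 1.8 kcal/mol. In electronic energy in the gas phase, the change from B3LYP-D3(BJ)/def2-SVP to PBE0-D3(BJ)/def2-SVP//B3LYP-D3(BJ)/def2-SVP lowers the barrier, counted from the separated molecules, by 1.8 kcal/mol. In electronic energy in the gas phase, the change from B3LYP-D3(BJ)/def2-SVP to ωB97X-D/6-311+G(d,p)//B3LYP-D3(BJ)/def2-SVP raises the barrier, counted from the separated molecules, by 6.6 kcal/mol.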